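In `C[S:9]C` the sulfur S9 carries two methyl groups. In `C1CC[CH:1]([Br:5])C1` the carbon C1 carries the bromine Br5 and one hydrogen, and its other two bonds run to methylene groups. The ring of `BrC1CCCC1` has five members. The step as drawn is `C[S:9]C.C1CC[CH:1]([Br:5])C1>>C[S+:9](C)[CH:1]1CCCC1.[Br-:5]`. The step drawn here, read from left to right, is a bimolecular alkylation of a sulfide by an alkyl halide to a sulfonium salt. S9-C1 forms and C1-Br5 breaks. Two neutral molecules go in, and a cation with a positive sulfur and a bromide anion come out.

How high should the climb be? The forecaster reasoned that the sulfur would be a nucleophile of moderate strength. It thought that the two methyl groups would stand somewhat in the way of the attacking lone pair. The forecaster expected the ring carbons beside C1 to hinder the approach more than a simple primary chain would. Bromide should be a good leaving group. The forecaster concluded that this barrier would exceed that of a primary bromide reacting with an amine.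

And where should the products lie? The forecaster thought that a positive sulfur bearing a secondary carbon would cost some energy. It reasoned that the continuum would take up the small bromide anion well but imperfectly. The forecaster pictured the ions as separated in the continuum and not as a contact pair. It concluded that the products would lie slightly above the reactants in electronic energy.

What does the saddle point come to? What follows is electronic energy at ωB97M-V/def2-TZVP on geometries from B3LYP-D3(BJ)/ma-def2-SVP (with p functions on hydrogen) in a conductor-like polarizable continuum model of acetonitrile wherever nothing else is named, with each barrier counted from the separated molecules; the geometries were optimised in that medium too. For this step the calculation finds a barrier in electronic energy above the separated molecules at ωB97M-V/def2-TZVP//B3LYP-D3(BJ)/ma-def2-SVP (with p functions on hydrogen) in a conductor-like polarizable continuum model of acetonitrile that comes to 17.4 kcal/mol. The blind forecast of 27.0 kcal/mol for the barrier in electronic energy above the separated molecules at ωB97M-V/def2-TZVP//B3LYP-D3(BJ)/ma-def2-SVP (with p functions on hydrogen) in a conductor-like polarizable continuum model of acetonitrile was 9.6 kcal/mol too high.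

Does the number depend on the starting point of the count? The two partners can also rest in a complex at the reactant end of the path, a minimum of its own. The same saddle point carries a barrier in electronic energy above the complex of the two partners at ωB97M-V/def2-TZVP//B3LYP-D3(BJ)/ma-def2-SVP (with p functions on hydrogen) in a conductor-like polarizable continuum model of acetonitrile that comes to 20.3 kcal/mol. The two starting points can also be compared on the level of the geometries. Counted from the complex of the two partners the barrier in electronic energy at B3LYP-D3(BJ)/ma-def2-SVP (with p functions on hydrogen) in a conductor-like polarizable continuum model of acetonitrile is 3.7 kcal/mol higher than counted from the separated molecules. One caution: in a basis of this size each partner borrows the other's basis functions once the two are close, which lowers the complex and the transition state by a few kcal/mol against the separated molecules (basis-set superposition).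

How much does the number depend on the method, with the structures left as they are? On the geometries optimised at B3LYP-D3(BJ)/ma-def2-SVP (with p functions on hydrogen), the saddle point's and those of the minima on both sides, the barrier in electronic energy above the separated molecules in a conductor-like polarizable continuum model of acetonitrile comes to 10.7 kcal/mol at B3LYP-D3(BJ)/ma-def2-SVP (with p functions on hydrogen), 11.6 kcal/mol at B3LYP-D3(BJ)/def2-TZVP, 18.1 kcal/mol at M06-2X/def2-TZVP, 17.6 kcal/mol at ωB97X-D/def2-TZVP and 17.4 kcal/mol at ωB97M-V/def2-TZVP.

What does the continuum contribute? Going from the gas phase to a conductor-like polarizable continuum model of acetonitrile at B3LYP-D3(BJ)/ma-def2-SVP (with p functions on hydrogen), both on the geometries optimised in a conductor-like polarizable continuum model of acetonitrile, in electronic energy, lowers the barrier, counted from the separated molecules, by 9.8 kcal/mol. A second medium allows the same comparison: going from the gas phase to a conductor-like polarizable continuum model of dichloromethane at B3LYP-D3(BJ)/ma-def2-SVP (with p functions on hydrogen), both on the geometries optimised in a conductor-like polarizable continuum model of acetonitrile, in electronic energy, lowers the barrier, counted from the separated molecules, by 8.7 kcal/mol. A third one completes it: going from the gas phase to a conductor-like polarizable continuum model of water at B3LYP-D3(BJ)/ma-def2-SVP (with p functions on hydrogen), both on the geometries optimised in a conductor-like polarizable continuum model of acetonitrile, in electronic energy, lowers the barrier, counted from the separated molecules, by 10.1 kcal/mol.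

Where does the step lead? The two sides show a -8.4 kcal/mol reaction energy in electronic energy between the separate, relaxed molecules of the two sides at ωB97M-V/def2-TZVP//B3LYP-D3(BJ)/ma-def2-SVP (with p functions on hydrogen) in a conductor-like polarizable continuum model of acetonitrile. The blind forecast of 3.0 kcal/mol for the reaction energy in electronic energy between the separate, relaxed molecules of the two sides at ωB97M-V/def2-TZVP//B3LYP-D3(BJ)/ma-def2-SVP (with p functions on hydrogen) in a conductor-like polarizable continuum model of acetonitrile was 11.4 kcal/mol too high. The path itself has a -11.7 kcal/mol reaction energy in electronic energy between the minima at the two ends of the path at ωB97M-V/def2-TZVP//B3LYP-D3(BJ)/ma-def2-SVP (with p functions on hydrogen) in a conductor-like polarizable continuum model of acetonitrile. The same two minima have a -11.3 kcal/mol reaction energy in electronic energy between the minima at the two ends of the path at B3LYP-D3(BJ)/ma-def2-SVP (with p functions on hydrogen) in a conductor-like polarizable continuum model of acetonitrile.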